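Read both arrows with me: the first reaction is `C[C:9]1([OH:2])C[CH:7]=[CH:11][CH2:10]1>>C[C:9](C[CH2:7][CH:11]=[CH2:10])=[O:2]`, and the second reaction is `C[C:12](C)=[CH:8][CH:4](C)[OH:3]>>C[C:12](C)([OH:3])/[CH:8]=[CH:4]/C`. Each arrow has one molecule on its left and one on its right. Every atom on the left turns up again on the right, and what differs is how the atoms are joined to each other.

Take the first reaction. What goes in? A cyclopentene ring that carries an alcohol. The ring holds five atoms: C9, C10, C11, C7 and one methylene group without a label. C9 bears a methyl group and a hydroxyl group, with O2 bonded to C9 and H2 bonded to O2. You can count four neighbours on C9, three carbons and O2, the mark of a tertiary alcohol. The ring's one double bond joins C7 and C11, each of which carries one hydrogen. C10 is the methylene group between C11 and C9.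

Now go through the changes bond by bond. C9-C10 breaks, and the five-membered ring opens at that point. O2-H2 breaks as well, and H2 moves over to C7: C7-H2 forms. Three other bonds change their order. C9-O2 rises to a double bond, C10-C11 rises to a double bond, and C11-C7 drops to a single bond. That makes six bond changes in all, on six atoms.

Walk along the product and you meet an open chain of six carbons: the methyl group, then C9, now a ketone carbon double-bonded to O2, then the unlabelled methylene group, then C7, which has become a methylene group too, then C11, and C10 at the end. The double bond between carbons has shifted by one position, from C7 and C11 to C11 and C10, and C10 is now a terminal methylene group. The molecule that went in with a ring and a hydroxyl group comes out with a ketone near one end of the chain and a double bond at the other. At the saddle point the reacting atoms form a ring of six atoms: go round from H2 to O2, on to C9, C10, C11 and C7, and back to H2.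

All barriers here stand at ωB97M-V/def2-TZVP on geometries from B3LYP-D3(BJ)/def2-SVP in the gas phase; each barrier is counted from the minimum at the reactant end of the path. Zero-point and thermal terms come from a frequency calculation at B3LYP-D3(BJ)/def2-SVP, at 298.15 K. The first reaction's barrier in kcal/mol: electronic energy 65.7; with zero-point energy 61.4; enthalpy 61.5; free energy (harmonic, 1 atm) 61.3; free energy (low modes after Grimme, 1 M) 61.2.

The second reaction starts from an open chain, and its drawing holds a ring at neither end of the arrow. C4 carries a methyl group, one hydrogen and a hydroxyl group with O3 as its oxygen, the mark of a secondary alcohol. C4 is joined to C8, C8 carries one hydrogen, and C8 stands in a double bond to C12, which bears two methyl groups.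

What changes? The oxygen changes carbon. C4-O3 breaks and C12-O3 forms, and O3 keeps its hydrogen throughout. C12-C8 drops to a single bond and C4-C8 rises to a double bond. The three carbons C4, C8 and C12 stay joined in the same sequence, and the hydroxyl group and the double bond have traded places along them. On the right of the arrow C12 is a tertiary alcohol carbon with its two methyl groups still in place, and C4 keeps its methyl group and its hydrogen. At the saddle point the reacting atoms form a ring of four atoms: O3, C4, C8 and C12.

From electronic energy to free energy, the second reaction's barrier in kcal/mol reads 65.0 (electronic energy), 62.3 (zero-point energy added), 62.3 (enthalpy), 62.8 (free energy, harmonic, 1 atm), 62.4 (free energy, low modes after Grimme, 1 M).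

Go back to the two arrows and count species: one molecule goes in and one molecule comes out, in the first reaction and in the second reaction alike. From 1 atm to 1 M neither free-energy barrier moves: in each reaction one species becomes one saddle point. What is left of the last step once the standard state is set aside, about 0.0 in the first reaction and about -0.4 kcal/mol in the second, is the low modes' treatment after Grimme.

Now lay the two drawings next to each other. Both molecules going in are alcohols built from six carbons and one oxygen, and each carries one carbon-carbon double bond. In both reactions that double bond shifts by one position. The first reaction opens a ring, and the second reaction stays an open chain from left to right. In the first reaction a carbon-carbon bond breaks, and the product is a ketone; in the second reaction a carbon-oxygen bond breaks, every carbon stays joined to its carbon neighbours, and the product is again an alcohol. Count the bonds to hydrogen off the drawings: ten on each side of the first arrow, twelve on each side of the second. In the first reaction one of the ten passes from oxygen to carbon, and in the second reaction each of the twelve stays on its atom.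

Side by side on the board: in the first reaction a hydrogen is among the atoms whose bonds form or break, in the second reaction none is; both start from one molecule and end as one; the two are paired because their electronic barriers lie within 5.0 kcal/mol, their heavy atoms within three, they share no molecule and are not of one class. In electronic energy the two barriers lie within 1.0 kcal/mol of each other; in free energy (low modes after Grimme, 1 M) the second reaction's is the higher by 1.2 kcal/mol. Zero-point energy gives -1.6, the step to enthalpy +0.1, the step to free energy -0.7 and the last step +0.3 kcal/mol to the first reaction's barrier less the second's: in sum -1.9 kcal/mol, from +0.7 kcal/mol in electronic energy to -1.2 kcal/mol in free energy (low modes after Grimme, 1 M); a plus raises the first reaction's barrier against the second's. No other step moves the gap as far as zero-point energy does; that step leads in 74 of every 100 pairs of this kind (a hydrogen at the changing bonds in one reaction alone; both from one molecule to one) drawn as this one is, computed alike, in which one step leads at all. Adding zero-point energy moves the first reaction's barrier by -4.3 and the second reaction's by -2.7 kcal/mol: the first reaction's step is the lower by 1.6 kcal/mol.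

O2-H2 is the hydroxyl bond of the ring alcohol, on the oxygen that C9 carries. The first reaction has ten modes above 2,500 cm-1 in the reactant and nine at the saddle point; the second has twelve and twelve; in both the first count equals the number of bonds to hydrogen atoms; O2-H2, the one bond to hydrogen that breaks in the first reaction, stands beside one such mode that is missing at its saddle point; the second reaction has no bond to hydrogen that breaks and keeps every such mode. Every methyl group in both drawings keeps its bonds to hydrogen from left to right, and beside their stretches stands everything else: of the two zero-point steps the modes above 2,500 cm-1 give -5.3 in the first reaction and +0.2 kcal/mol in the second, 5.5 kcal/mol apart, the lower in the first reaction; all other modes together give +1.0 in the first and -2.9 kcal/mol in the second. Back to our own pair, where a hydrogen travels from oxygen to carbon in the first reaction and the hydroxyl group travels whole in the second reaction: the zero-point step is the lower where a hydrogen is among the atoms whose bonds form or break, as in 79 of 100 pairs of this kind; here every pair of the kind is counted, whichever step leads, and only the two zero-point steps are compared. The modes above 2,500 cm-1 are the stretches of the bonds to hydrogen; in the first reaction the hydrogen whose bond breaks has no such stretch at the saddle point, and that stretch's zero-point energy comes off the barrier; all other modes together take back 3.9 kcal/mol of the 5.5 kcal/mol that the modes above 2,500 cm-1 put between the two zero-point steps.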